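Bonds to break in `C[C@H:9]1[N:8]=[N:4][CH2:5][CH:2]=[C:7]1C(F)(F)F>>C/[CH:9]=[C:7](/C(F)(F)F)[CH:2]=[CH2:5].[N:8]#[N:4]`: C9-N8 and C5-N4, the two links between the nitrogen pair and the carbon framework. As drawn, from left to right, this step is a retro-Diels-Alder loss of dinitrogen from a 3,6-dihydropyridazine to a diene.

Left side, one molecule: `C[C@H:9]1[N:8]=[N:4][CH2:5][CH:2]=[C:7]1C(F)(F)F`, a six-membered ring of four carbons and two adjacent nitrogens. N4 and N8 share a double bond, and so do C2 and C7. C9 carries the methyl group and one hydrogen, and it is the stereocentre. C5 is a methylene carbon, C2 carries one hydrogen, and C7 carries the trifluoromethyl group. Right side, two molecules: the open-chain diene `[CH2:5]=[CH:2]/[C:7](=[CH:9]\C)C(F)(F)F` and dinitrogen, `[N:8]#[N:4]`. Note for later: no atom pair that was unbonded on the left is bonded on the right, and the new bonding lies in the pairs already joined. C9-C7 rises to a double bond, C2-C5 rises to a double bond, and C7-C2 drops to a single bond. N4-N8 rises to a triple bond. C5 is now a methylene end of the diene. In the diene, the methyl group on C9 and the trifluoromethyl group on C7 are drawn trans across C9-C7, and the stereocentre at C9 is gone.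

The geometries come from B3LYP-D3(BJ)/def2-SVP and stay the same at both levels; the comparison is of electronic energies in the gas phase; reaction energies are differences between the separate, relaxed molecules of the two sides. This step's reaction energy reads -34.8 kcal/mol at B3LYP/def2-SVP and -30.3 kcal/mol at B3LYP-D3(BJ)/def2-SVP: a shift of +4.5 kcal/mol. Within the class, over 345 counted steps, the median shift is +3.9 kcal/mol and eight of ten fall between +3.3 kcal/mol and +5.6 kcal/mol; among those counted, this step lies inside that span. For a further step of this class, the reaction energy at B3LYP-D3(BJ)/def2-SVP is estimated as the one at B3LYP/def2-SVP plus 3.9 kcal/mol, with a margin of 1.7 kcal/mol (how far the span above reaches from its median); that margin is on the change of level alone. For this step the rule yields -34.8 kcal/mol plus 3.9 kcal/mol, that is -30.9 kcal/mol, where B3LYP-D3(BJ)/def2-SVP gives -30.3 kcal/mol; 0.6 kcal/mol apart, inside the margin. B3LYP-D3(BJ)/def2-SVP puts this step's reaction energy too high: on the same geometries ωB97M-V/def2-TZVP gives -35.4 kcal/mol.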